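On seeing `N[c:2]1[cH:7][cH:9]o[cH:4]1` drawn beside `N[C:2]1=[CH:7][C@@H:9]2O[C@H:4]12`, the forecaster thought of a ring closure in which the diene part of the five-membered ring folds onto itself. The structures alone say what must happen. C4 and C9 are the two ring carbons joined to the oxygen, and in the product they are bonded to each other, so the oxygen and these two carbons make a three-membered ring. The remaining atoms, C2 and C7, close a four-membered ring with C4 and C9, and the amino group stays on C2. In the drawing, C2-C4 drops to a single bond, C2-C7 rises to a double bond, and C9-C7 drops to a single bond. The labelled reaction is `N[c:2]1[cH:4]o[cH:9][cH:7]1>>N[C:2]1=[CH:7][C@@H:9]2O[C@@H:4]21`.

The forecaster reasoned that the reactant would give up all of the stabilization of its cyclic conjugated system. It reasoned further that the bicyclic product, two small rings sharing an edge, should lie very high in energy. The forecaster argued that the two termini would have to turn in the same sense for an allowed four-electron closure, and that a ring this small could not permit such a motion. The only motion left was expected to be the disfavoured one, which should add to the barrier beyond the cost of the reaction itself. The amino group was expected to stay conjugated on both sides, and the forecaster judged that its effect on the barrier would be slight. Because the step was expected to cost so much energy, the forecaster concluded that the saddle point should look like the product, with the new bond already advanced and the transition state late. From these considerations came three guesses: one for the barrier, one for the position of the transition state, and one for the C4-C9 distance there.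

The geometry of the saddle point comes before the energies. The located stationary point has a single imaginary frequency of 703i cm-1. The optimised structure there has C4-C9 at 1.96 Å at the transition state, to be set beside C4-C9 at 1.46 Å at the product end of the path. On this distance, the blind forecast of 2.00 Å for C4-C9 at the transition state was 0.04 Å too long, which counts as a hit.

How far the electronic reorganisation has gone is a separate question from the distance, and it needs a convention: charges are IAO charges and bond orders are Wiberg bond orders in the IAO basis, at B3LYP-D3(BJ)/def2-SVP. The closing contact carries a C4-C9 bond order of 0.48 at the transition state, and C4-C9 stands at 42% of its change in bond order. Around the carbon frame the analysis finds a C2-C4 bond order of 0.97, a C2-C7 bond order of 1.53 and a C9-C7 bond order of 1.11. The two termini also differ in charge. The analysis assigns C4 with a charge of -0.07 e at the reactant end of the path and C4 with a charge of -0.27 e at the transition state. Its partner appears as C9 with a charge of 0.02 e at the reactant end of the path and C9 with a charge of 0.23 e at the transition state. As for the course of the path, along the path the bonds change in one stage. Regarding the place of the saddle point between the two minima, the blind forecast that the transition state would be late does not hold: the saddle point is central.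

The energies remain, and here too a convention is stated once: what follows is electronic energy at ωB97M-V/def2-TZVP on geometries from B3LYP-D3(BJ)/def2-SVP in the gas phase wherever nothing else is named, with each barrier counted from the minimum at the reactant end of the path. The closure to the bicyclic product comes with a reaction energy of 57.3 kcal/mol in electronic energy between the minima at the two ends of the path at ωB97M-V/def2-TZVP//B3LYP-D3(BJ)/def2-SVP in the gas phase. The climb to the saddle point comes out as a 93.8 kcal/mol barrier in electronic energy above the minimum at the reactant end of the path at ωB97M-V/def2-TZVP//B3LYP-D3(BJ)/def2-SVP in the gas phase. The blind forecast of 75.0 kcal/mol for the barrier in electronic energy above the minimum at the reactant end of the path at ωB97M-V/def2-TZVP//B3LYP-D3(BJ)/def2-SVP in the gas phase was 18.8 kcal/mol too low.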